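The methyl carbonate group is the one substituent on the reacting chain of `[CH2:5]=[CH:3][O:1][CH2:6][C:7](=[CH2:9])OC(=O)OC`: its single-bonded oxygen sits on C7, an inner carbon of that chain. Two carbons stand next to C7: the terminal methylene C9, joined to it by a double bond, and the methylene C6, joined to it by a single bond. C6 carries O1, the ether oxygen, and O1 carries C3, a carbon with one hydrogen that is joined by a double bond to the terminal methylene C5. The labelled structure `COC(=O)O[C:7]([CH2:6][O:1][CH:3]=[CH2:5])=[CH2:9]` gives the six reacting atoms as one row: C5, C3, O1, C6, C7, C9. Both ends of this row are unsubstituted methylene carbons. The methoxy end of the carbonate lies outside the row, joined through the carbonyl carbon to the oxygen on C7.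

In the reaction, the two ends of the row meet: C5-C9 forms between the methylene carbons, and O1-C6 breaks at the centre of the row. In the same step, C3-O1 rises to a double bond, C6-C7 rises to a double bond, C5-C3 drops to a single bond and C7-C9 drops to a single bond. At the transition state the reacting atoms form a ring of six atoms, in the shape of a chair.

The product is `C=C(CCC=O)OC(=O)OC`, with the labels `COC(=O)O[C:7](=[CH2:6])[CH2:9][CH2:5][CH:3]=[O:1]`. It is an open chain with an aldehyde at one end: C3 carries O1 as its carbonyl oxygen and keeps its one hydrogen. C5 and C9 are now two adjacent methylene groups that link C3 to C7. C7 keeps the methyl carbonate group, and its double bond runs to the terminal methylene C6, which makes this end of the product an enol carbonate.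

This reaction's class has a card, which rests on 55 reactions of our own computing; each is, as drawn, a Claisen-type [3,3]-sigmatropic rearrangement of an allyl vinyl or allyl aryl ether, sulfide or amine, and has a path that joins its two ends; all of them are computed here along the path that passes through a chair-shaped saddle point, and start from a 5-substituted allyl vinyl ether. The level is ωB97M-V/def2-TZVP//B3LYP-D3(BJ)/def2-SVP in the gas phase, the energies are electronic, and a barrier counts from the minimum at the reactant end of the path. The card's median barrier is 30.3 kcal/mol, and eight of ten of its barriers lie between 26.8 kcal/mol and 32.8 kcal/mol. With each member left out in turn, the median of the others misses its barrier by 1.9 kcal/mol on the mean and comes within two kcal/mol for 62% of them. Left out in its turn, this reaction is given 30.3 kcal/mol. Calculated, the barrier is 32.7 kcal/mol. Among the card's barriers this one lies at the upper edge of the span that holds eight of ten. The estimate is 2.4 kcal/mol too low; this miss is about as large as the card's mean error, 1.9 kcal/mol. At the saddle point, for C5-C9 eight of ten of the card's reactions have 2.24 Å to 2.38 Å, the card estimates 2.33 Å, and the calculation gives 2.31 Å; for O1-C6 eight of ten of the card's reactions have 1.82 Å to 1.93 Å, the card estimates 1.90 Å, and the calculation gives 1.90 Å. The saddle point is central, judged by how far the bond changes have come.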